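`N/[N:8]=[C:4](\N)[CH2:9][CH:5]=O`

Student: If I quote a barrier for this formyl shift, how much does the number depend on the level it comes from?

Tutor: Start with the ring of atoms in which the bonds change, and let the energies wait. At the saddle point the reacting atoms form a ring of four atoms: N8, C4, C9 and C5. Read them off the labelled reaction, `N/[N:8]=[C:4](\N)[CH2:9][CH:5]=O>>N[N:8]([CH:5]=O)[C:4](N)=[CH2:9]`. In the reactant `N/[N:8]=[C:4](\N)[CH2:9][CH:5]=O`, the aldehyde carbon C5 hangs on the methylene carbon C9. C9 is bonded to C4, and C4 carries a double bond to N8. In the product `[CH2:9]=[C:4](N)[N:8](N)[CH:5]=O`, the formyl group sits on nitrogen. So C5-N8 forms and C9-C5 breaks. Along the way C9-C4 rises to a double bond, and C4-N8 drops to a single bond. One carbon group moves from one end of a three-atom chain to the other, all in the same step.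

Now your question splits into smaller ones. How high is the climb to that four-membered ring of reacting atoms? What does the number do when the dispersion term is left away? What does it do at a level with another functional and another basis set?

A word on how the work is organised comes before any energy. The saddle point and the minima on both sides were optimised once, and every other level is a single point on those geometries. For the convention, the level is B3LYP-D3(BJ)/def2-SVP in the gas phase and the energies are given in electronic energy, unless something else is named; a barrier is counted from the minimum at the reactant end of the path.

At the geometry's own level the climb appears as a barrier in electronic energy above the minimum at the reactant end of the path at B3LYP-D3(BJ)/def2-SVP in the gas phase that comes to 34.3 kcal/mol. The end of the path lies at a reaction energy in electronic energy between the minima at the two ends of the path at B3LYP-D3(BJ)/def2-SVP in the gas phase that comes to -4.6 kcal/mol.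

Next take away the dispersion term. The calculation then gives a barrier in electronic energy above the minimum at the reactant end of the path at B3LYP/def2-SVP//B3LYP-D3(BJ)/def2-SVP in the gas phase that comes to 34.4 kcal/mol. Set against the starting level, going from B3LYP-D3(BJ)/def2-SVP to B3LYP/def2-SVP//B3LYP-D3(BJ)/def2-SVP, in electronic energy in the gas phase, moves the barrier, counted from the minimum at the reactant end of the path, by 0.1 kcal/mol, which counts as about the same. For the two minima this level has a reaction energy in electronic energy between the minima at the two ends of the path at B3LYP/def2-SVP//B3LYP-D3(BJ)/def2-SVP in the gas phase that comes to -3.9 kcal/mol.

Then comes the third level. Here the saddle point stands at a barrier in electronic energy above the minimum at the reactant end of the path at ωB97M-V/def2-TZVP//B3LYP-D3(BJ)/def2-SVP in the gas phase that comes to 36.5 kcal/mol. The step itself comes out with a reaction energy in electronic energy between the minima at the two ends of the path at ωB97M-V/def2-TZVP//B3LYP-D3(BJ)/def2-SVP in the gas phase that comes to -1.3 kcal/mol. As for the move in the number you want to quote, going from B3LYP-D3(BJ)/def2-SVP to ωB97M-V/def2-TZVP//B3LYP-D3(BJ)/def2-SVP, in electronic energy in the gas phase, raises the barrier, counted from the minimum at the reactant end of the path, by 2.2 kcal/mol.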